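`COC[C:6]#[CH:9].C[S:4][OH:2]`

C9-H2 and C6-S4 have to be made and O2-H2 has to be broken, and you can read all three off the drawing: `COC[C:6]#[CH:9].C[S:4][OH:2]>>COC[C:6](=[CH2:9])[S@@:4](C)=[O:2]`. The step drawn here, read from left to right, is a syn addition of a sulfenic acid to an alkyne over five centres, giving the vinyl sulfoxide. What are you looking at on the left? The alkyne `[CH:9]#[C:6]COC` has a triple bond between C6 and C9; C9 carries one hydrogen, and C6 carries a methylene group that leads through an ether oxygen to a methyl group. The sulfenic acid `C[S:4][OH:2]` has S4 bearing a methyl group and O2, and O2 bearing H2. Which way round does the acid add? H2 passes from O2 to the terminal carbon C9, where C9-H2 forms as O2-H2 breaks, and S4 binds the inner carbon C6 through the new bond C6-S4. C9-C6 drops to a double bond. What is new in the product `[CH2:9]=[C:6](COC)[S@@:4](C)=[O:2]`? C9 now bears two hydrogens, C6 bears S4, and S4 is doubly bonded to O2. In the steps of this class two molecules meet at the saddle point; either barrier is a height above the separated molecules; energies, harmonic frequencies and geometries are from B3LYP-D3(BJ)/def2-SVP, each gas ideal, 1 atm, 298.15 K. Zero-point energy, thermal enthalpy and entropy all change on the way up; the first two changes, and minus the temperature times the third, make the electronic barrier a free energy of activation. A correction of +10.6 kcal/mol leads from this step's barrier of 6.1 kcal/mol in electronic energy to 16.7 kcal/mol in free energy. Taken alone the entropy term amounts to +12.7 kcal/mol; joining two freely moving molecules into one unit at the saddle point trades translation and rotation for vibration. With 338 of the class's steps counted the median correction is +10.7 kcal/mol; four in five range from +9.4 kcal/mol to +12.2 kcal/mol; the step told here lies inside that range. To estimate a further step of this class, add 10.7 kcal/mol to its electronic barrier and expect to be within 1.5 kcal/mol, as for at least four in five counted steps. Applied here the rule yields 16.8 kcal/mol, the calculation 16.7 kcal/mol; that leaves 0.1 kcal/mol, which is inside the margin.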